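Let us put the step on the board and stand back from it: `N#CC[N:3]=[N+:5]=[N-:6].N#Cc1cccc([C:2]#[CH:9])c1>>N#CC[n:3]1[n:5][n:6][cH:9][c:2]1-c1cccc(C#N)c1`.

The forecaster reasoned that no catalyst would help this step, so the barrier would stay that of an uncatalysed thermal reaction.

The step drawn here, read from left to right, is a 1,3-dipolar cycloaddition of an azide to an alkyne.

Partner A is `N#CC[N:3]=[N+:5]=[N-:6]`, which bears N3, N5 and N6, and partner B is `[CH:9]#[C:2]c1cccc(C#N)c1`, which bears C2 and C9.

Let us read the drawing before going on. N3 carries the cyanomethyl group, C2 carries the aryl ring with its meta cyano group, and C9 is the terminal alkyne carbon with its hydrogen. Two bonds must form, N3-C2 and N6-C9. The product is a five-membered ring of three nitrogens and two carbons, and its two substituents stand on neighbouring ring atoms.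

The forecaster argued that the cyano group near the azide should lower the filled orbital of that molecule. The meta cyano group should make the alkyne a somewhat better acceptor, and the two groups together should trim the barrier a little. The forecaster expected the neighbouring substituents of the product to push the barrier back up a little.

The same substituents shaped the guess on the lengths. The forecaster expected N6-C9 to be the shorter bond at the transition state, with the terminal carbon C9 open to attack. The forecaster expected N3-C2 to be the longer one, held back by the groups on its two atoms.

The forecaster reasoned that a strongly exothermic closure of the ring would give an early transition state. It thought that both forming bonds would still be long and that the azide would only begin to bend.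

Now we turn to the calculation, and we stay with geometry for a while. The path runs in one stage.

We start at the saddle point with the terminal carbon, where the optimised structure has N6-C9 at 2.12 Å at the transition state. The forecast of 2.12 Å for N6-C9 came out exactly right, which counts as a hit.

On the side of the aryl ring, the structure has N3-C2 at 2.24 Å. The forecast of 2.30 Å for N3-C2 came out 0.06 Å too long, which counts as a hit.

Side by side on the board, N6-C9 at the transition state, 2.12 Å, is shorter than N3-C2, 2.24 Å. For scale, the finished ring carries N3-C2 at 1.37 Å at the product end of the path and N6-C9 at 1.36 Å.

How far along the path does this saddle point stand? We need the electrons for that. The charges are IAO charges and the bond orders are of Wiberg's kind, in the IAO basis, at B3LYP-D3(BJ)/def2-SVP.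

The two new bonds show an N3-C2 bond order of 0.24 at the transition state and an N6-C9 bond order of 0.34. Inside the two partners, the structure keeps an N5-N6 bond order of 2.13 and a C2-C9 bond order of 2.50. The two new bonds also give a synchronicity of 0.88 at the transition state.

Measured against the product, N3-C2 has covered 19% of the way to its product bond order at the transition state, and N6-C9 has covered 25% of the way to its product bond order. The two forming bonds have made 22% of their change in bond order on average. The blind forecast that the transition state would be early holds: the transition state is early.

That leaves the question of how high the pass is, and for that we need a convention on the board. The setting, unless another is named: electronic energy with zero-point energy, ωB97M-V/def2-TZVP//B3LYP-D3(BJ)/def2-SVP, the gas phase, with a barrier measured from the separated molecules.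

We can split the climb into the cost of bending each partner and the attraction between the bent partners. The 19.6 kcal/mol of electronic energy to distort partner A, the 7.6 kcal/mol of electronic energy to distort partner B and the electronic interaction energy of -15.6 kcal/mol between them add up to the barrier of 11.6 kcal/mol in electronic energy above the separated molecules at B3LYP-D3(BJ)/def2-SVP in the gas phase.

The last entry on the board is a barrier that comes to 18.1 kcal/mol in electronic energy with zero-point energy above the separated molecules at ωB97M-V/def2-TZVP//B3LYP-D3(BJ)/def2-SVP in the gas phase. The blind forecast of 25.0 kcal/mol for the barrier in electronic energy with zero-point energy above the separated molecules at ωB97M-V/def2-TZVP//B3LYP-D3(BJ)/def2-SVP in the gas phase came out 6.9 kcal/mol too high.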